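We put `CC(C)[NH:8][CH:7]=O` on the board, and the forecaster's first thought on seeing it would be a loss of hydrogen from two neighbouring atoms. The drawn structures tell us what changes. N8-H8 breaks, C7-H7 breaks, and H8-H7 forms, which gives `CC(C)[N:8]=[C:7]=O` next to `[H][H]`. The four reacting atoms, N8, C7, H7 and H8, close a ring of four at the transition state.

Let us retell the reasoning before we look at anything computed. The forecaster reasoned that orbital overlap in a four-centre loss of hydrogen should be poor, so that the barrier should be very high. The forecaster thought the isopropyl group on N8 would change that barrier only slightly. It reasoned that a pure density functional with a small basis would tend to underestimate barriers, so it would shade its guess downward. On the geometry, the forecaster pictured H8 as a proton whose bond to N8 should be stretched moderately. The forecaster expected the contact between H8 and H7 to be fairly short, though it should be clearly longer than in the hydrogen molecule. The forecaster judged that markedly stretched breaking bonds and a well developed contact between the two hydrogens would put the transition state on the product side of the middle.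

Bond orders (Wiberg, IAO basis) and IAO charges are ours, at B3LYP-D3(BJ)/def2-SVP on the geometries of the data set of Grambow, Pattanaik and Green, as is any energy named at that level. The saddle point and the energies at B97-D3/def2-mSVP are that set's own: electronic energies in the gas phase, each side as the set optimised it, the molecules of a side together as one complex. The set checked that the motion of the imaginary mode fits the bonds that change, and it reports no path followed down from the saddle point.

We begin with the new bond between the two hydrogens. The optimised saddle point has H8-H7 at 1.01 Å at the transition state, which we set beside H8-H7 at 0.75 Å in the products' complex. On that distance, the blind forecast of 1.00 Å for H8-H7 at the transition state is 0.01 Å shorter than the calculated value and counts as a hit.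

Next we turn to the bond from nitrogen to hydrogen. We find N8-H8 at 1.02 Å in the reactant, and then N8-H8 at 1.38 Å at the transition state. The forecast of 1.38 Å for N8-H8 is exactly the calculated value and counts as a hit.

For completeness we write the third changing bond on the board as well: the calculation has C7-H7 at 1.11 Å in the reactant and C7-H7 at 1.53 Å at the transition state.

Lengths are one measure; bond orders tell us what share of its change each bond has made. For the two breaking bonds, C7-H7 has made 60% of its change in bond order, and N8-H8 has made 61% of its change in bond order. For the forming one, H8-H7 has made 36% of its change in bond order. The bond that only changes its order appears as N8-C7 with a bond order of 1.55. Across the ring, on average the three forming and breaking bonds stand at 52% of their change in bond order, and we note a synchronicity of 0.84 at the transition state. Where does that place the saddle point between the two sides? Here the blind forecast that the transition state would be late does not hold: this is a central transition state.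

Now the energies, which we have kept for the end. Between the two sides the calculation gives a reaction energy of 16.5 kcal/mol. For the back reaction there is a reverse barrier above the products' complex that comes to 61.1 kcal/mol. In the forward direction we write down a barrier above the reactant that comes to 77.7 kcal/mol. As to this height, the blind forecast of 73.0 kcal/mol for the barrier lies 4.7 kcal/mol under the calculated value. A second calculation, at the more reliable ωB97M-V/def2-TZVP//B3LYP-D3(BJ)/def2-SVP, gives this step a forward barrier of 84.2 kcal/mol and a reaction energy of +25.5 kcal/mol.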